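Let us look at the ring before we ask for any number. The reactant is `C[N:7]1C(N)(N)N[CH:3]=[CH:4]1`, a five-membered ring. N7 carries a methyl group and is bonded on one side to C4 and on the other to a ring carbon that bears two amino groups. C4 is drawn with a double bond to C3, and C3 is attached to the other ring nitrogen, the one with a hydrogen. The product is `C[N@+:7]12C(N)(N)N[C@H:3]1[CH-:4]2`. What has to happen? The bond N7-C3 forms, and C4-C3 drops to a single bond as drawn. N7 is already joined to C4, so a ring of three atoms closes across the five-membered one, made of N7, C3 and C4. In the drawing N7 ends with a positive formal charge, and C4 ends with a negative one.

What would you say from the structures alone? A forecaster who saw no number reasoned that the step separates charge while it builds a fused three-membered ring. It reasoned that the amino groups are remote from the new bond and should give the negative charge on C4 no support. It expected the cost to be that of giving up the pi bond and leaving an unsupported lone pair on C4, so the barrier should be very large. The forecaster pictured a product lying well above the reactant, so the transition state should resemble that product and come late. The forecaster argued that a single bond forms and that the rehybridization of C3 and C4 would accompany it continuously, so the path should run in one stage.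

Now walk along the path, with two conventions fixed beforehand. For the energies, energies are given in electronic energy at B3LYP-D3(BJ)/def2-SVP in the gas phase, unless something else is named, and a barrier is counted from the minimum at the reactant end of the path. For the bonds, bond orders are Wiberg bond orders in the IAO basis.

Where do the nitrogen and the carbon stand near the start of the stretch? Watch the distance across the ring: 11% into the stretch of the path in which the bonds change, the electronic energy at B3LYP-D3(BJ)/def2-SVP in the gas phase stands at 85.7 kcal/mol above the minimum at the reactant end of the path; N7-C3 is 1.87 Å long (bond order 0.23).

Where is the top? The calculation gives a 91.5 kcal/mol barrier in electronic energy above the minimum at the reactant end of the path at B3LYP-D3(BJ)/def2-SVP in the gas phase. On the same geometries the calculation gives an 89.0 kcal/mol barrier in electronic energy above the minimum at the reactant end of the path at ωB97M-V/def2-TZVP//B3LYP-D3(BJ)/def2-SVP in the gas phase. On the height of the barrier: the blind forecast of 58.0 kcal/mol for the barrier in electronic energy above the minimum at the reactant end of the path at B3LYP-D3(BJ)/def2-SVP in the gas phase came out 33.5 kcal/mol too low.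

And how far along the bond changes does the summit sit? On the position: the blind forecast that the transition state would be late does not hold: judged by how far the bond changes have come, the transition state is central.

Now go on past the summit and look again at the same pair of atoms, toward the product end: 73% into the stretch of the path in which the bonds change, the electronic energy at B3LYP-D3(BJ)/def2-SVP in the gas phase stands at 86.4 kcal/mol above the minimum at the reactant end of the path; N7-C3 is 1.62 Å long (bond order 0.76).

One question is left, the number of stages on the way. On the shape of the path: the blind forecast that the path would run in one stage holds: the path has a single stage.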